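`N[c:7]1[cH:9][n:3][nH][c:4]1N`

Amino groups stand on C4 and on C7, two bonded carbons of a pyrazole ring, in the step `N[c:7]1[cH:9][n:3][nH][c:4]1N>>N[C:7]1=[CH:9][N:3]2N[C@@:4]21N`. The class of this step gathers steps that start from one molecule, drawn from two public data sets and recomputed alike, in each of which, as here, a carbon-nitrogen bond forms, an aromatic carbon-carbon bond becomes a double bond, an aromatic carbon-carbon bond becomes a single bond, two aromatic carbon-nitrogen bonds become single bonds and an aromatic nitrogen-nitrogen bond becomes a single bond. In the steps of one class the same bonds change and the same ones share an atom; the members have at most 10 non-hydrogen atoms. The reactant is a diaminopyrazole. Its five-membered ring runs from C4 to C7, then to C9, which bears one hydrogen, then to N3, which bears none, and closes through an unlabelled nitrogen that carries a hydrogen and is bonded to C4. N3 and C4 are therefore both neighbours of that unlabelled nitrogen and are unbonded to each other in the reactant. C4-N3 forms across the ring. C4-C7 drops to a single bond, C7-C9 rises to a double bond, and C9-N3 drops to a single bond. The product is bicyclic: the new bond is shared by a three-membered ring of C4, N3 and the unlabelled nitrogen and a four-membered ring of C4, C7, C9 and N3. C4 now bears its amino group, the unlabelled nitrogen, N3 and C7, and is a stereocentre. N3 now bears C4, C9 and the unlabelled nitrogen. The new double bond has the amino group on C7 and the hydrogen on C9. Both barriers are electronic energies in the gas phase, counted from the minimum at the reactant end of the path, on geometries from B3LYP-D3(BJ)/def2-SVP. 92.6 kcal/mol at M06-2X/def2-TZVP, 90.9 kcal/mol at ωB97M-V/def2-TZVP: this step's barrier moves by -1.7 kcal/mol between the two. In its class, 55 steps computed alike, the same change comes to -2.1 kcal/mol in the median and to between -2.4 kcal/mol and -1.7 kcal/mol in eight of ten: this step lies at the upper edge of that span. What carries over to a next step computed alike is the barrier at M06-2X/def2-TZVP plus the class's median, with an allowance of 0.4 kcal/mol, as an estimate of the barrier at ωB97M-V/def2-TZVP: eight of ten or more of the counted steps lay inside. Taken as it is, this step's barrier at M06-2X/def2-TZVP misses the one at ωB97M-V/def2-TZVP by 1.7 kcal/mol; the class's median added gives a sum of 90.5 kcal/mol, 0.4 kcal/mol away: within the allowance. The 55 steps counted include this step.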